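`CN(C)C(=O)[C@H:2]1[CH2:4][C:3](=O)[O:5]1>>CN(C)C(=O)[CH:2]=[CH2:4].O=[C:3]=[O:5]`

`CCC[C@H:2]1[CH2:4][C:3](=O)[O:5]1>>CCC[CH:2]=[CH2:4].O=[C:3]=[O:5]`

The two reactions shown share their class: either one, taken from left to right as drawn, is a loss of carbon dioxide from a beta-lactone ([2+2] cycloreversion to an alkene).

The single change between the two structures: the dimethylcarbamoyl member carries a dimethylcarbamoyl group on C2, and the propyl member carries a propyl group there. Left-hand side of each reaction: one molecule, a beta-lactone with a four-membered ring. Ring connections, for my own use: C2 to C4, C4 to C3, C3 to O5, O5 to C2, with a carbonyl oxygen on C3. Right-hand side of each: two molecules, an alkene holding C2 and C4, and carbon dioxide holding C3 and O5. The bond changes are the same in both members. C4-C3 breaks and C2-O5 breaks. C4-C2 rises to a double bond in the alkene, and O5-C3 rises to a double bond in carbon dioxide. The changed group sits directly on C2, an atom whose bonds change: on a ring carbon on the left-hand side, on an alkene carbon on the right-hand side. In the dimethylcarbamoyl member its carbonyl carbon is bonded to C2, with the nitrogen and its two methyl groups further off. In the propyl member a methylene carbon is bonded to C2, with the rest of the chain further off.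

Two reaction energies within 1.0 kcal/mol of each other are too close to call; otherwise the more negative one is named as the lower; only the kind of energy changes; level and medium stay B3LYP-D3(BJ)/def2-SVP and the gas phase; reactants and products keep the structures optimised at B3LYP-D3(BJ)/def2-SVP, where their harmonic frequencies are computed as well; either member's reaction energy is a difference between the separate, relaxed molecules of the two sides: right-hand side less left-hand side; free energy is meant at 298.15 K, with each molecule as an ideal gas at 1 atm; two product molecules have more free motion than the one reactant had, and only the free energy counts that gain of entropy.

The dimethylcarbamoyl member has a reaction energy of -9.4 kcal/mol in electronic energy, the propyl member one of -6.9 kcal/mol; the two differ by 2.5 kcal/mol, with the dimethylcarbamoyl member the lower.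

In free energy, -23.8 kcal/mol is computed as the reaction energy of the dimethylcarbamoyl member, -20.8 kcal/mol as that of the propyl member, so that the dimethylcarbamoyl member lies 3.0 kcal/mol lower.

The difference, the propyl member's reaction energy less the dimethylcarbamoyl member's, is itself a reaction energy: that of a formal exchange, the propyl member's reaction run forwards and the dimethylcarbamoyl member's run backwards.

The dimethylcarbamoyl member's reaction energy shifts by -14.4 kcal/mol between electronic energy and free energy; the propyl member's shifts by -13.9 kcal/mol; the difference between the two changes by 0.5 kcal/mol, from +2.5 kcal/mol to +3.0 kcal/mol.

For this class the count runs over 196 pairs, which draw on 106 reactions: the median shift of a reaction energy is 13.7 kcal/mol in size, the median change of a difference 0.4 kcal/mol; eight in ten differences change by 0.7 kcal/mol or less; a lower member can be named in electronic energy in 140 pairs: in free energy the same member is lower in 133, the other in none, and the call is too close in 7; this pair is part of that count.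

For one more pair from the class, the difference in free energy can be put equal to the one in electronic energy, a rule that is off by 0.7 kcal/mol or less eight times out of ten; in 133 of the 140 ranked pairs the lower member stays the same; one reaction energy alone shifts by 13.7 kcal/mol in the median, at least double the 0.4 kcal/mol of a difference; what is measured is the change of the kind of energy, not the error of the harmonic treatment.

For this pair the rule is off by 0.5 kcal/mol, a miss within the 0.7 kcal/mol that covers eight pairs in ten; in electronic energy as in free energy, the lower reaction energy belongs to the dimethylcarbamoyl member.

How often such an estimate holds was counted on some computed cases of the class; for further cases it may hold less often.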